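The question: for the step `C=C1CCC[C@H]2[C@](C)(Cc3cc(C=O)[c:1]c(OC[CH:3]=[CH2:2])c3OS(=O)(=O)O)[C@@H](C)CC[C@]12C>>C=C1CCC[C@H]2[C@](C)(Cc3cc(C=O)[c:1]4c(c3OS(=O)(=O)O)OC[C@H:3]4[CH2:2])[C@@H](C)CC[C@]12C`, which bonds change, how long is the forming bond at the transition state, and what is the barrier? In the reactant, C1 is the ring carbon that carries the radical centre. One neighbour of C1 bears the formyl group, and the other bears the oxygen of the allyl ether. C3 is the internal alkene carbon of that allyl group, joined to the methylene next to the oxygen, and C2 is the terminal alkene carbon. C3-C1 forms and C2-C3 becomes single, which leaves C2 as a primary radical carbon in the product. The step is an attack of an aryl radical on an allyl group that closes a five-membered ring.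

The forecaster reasoned that C1 would be a very reactive radical, since its unpaired electron would sit in an in-plane orbital and gain no delocalisation from the ring. Forming a strong aryl-carbon sigma bond should be strongly exothermic, so the forecaster expected a long forming bond at the transition state. It reasoned that the short ether tether would let the allyl arm swing over the ring plane, at the price of a compressed approach angle. The forecaster judged that freezing the allyl rotors would add an entropic penalty to the enthalpic barrier.

The optimised transition state has C3-C1 measuring 2.30 Å at the saddle point. The guess of 2.30 Å for C3-C1 proved right to the printed digit. The alkene bond of the reactant shows a C2-C3 distance of 1.32 Å at the reactant end of the path, and the transition state shows a C2-C3 distance of 1.35 Å in the transition state. The product has a C3-C1 distance of 1.52 Å at the product end and C2-C3 at 1.48 Å at the product end of the path.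

Now the energies: the zero is the path's first minimum, with gas-phase free energy (1 atm, 298 K, low modes treated after Grimme). OrbMol v2 (a neural network potential) gave the structures and energies. The calculation gives the step a barrier of 2.7 kcal/mol. The blind forecast of 6.5 kcal/mol for the barrier came out 3.8 kcal/mol too high. The step closes with a reaction energy that comes to -31.8 kcal/mol between the two end minima. The barrier comes from one starting conformer. The potential was built to copy ωB97M-V/def2-TZVPD.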